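Student: Which bonds change when this nitrile sulfide meets this cyclopentene, and what can its barrier tell me about a further step of the same class?

Tutor: The groups at the reacting atoms come first, and they stand in the drawing: `COC(=O)[C:9]#[N+:1][S-:6].c1coc([C:3]2=[CH:8]CCC2)c1>>COC(=O)[C:9]1=[N:1][S:6][C@@H:8]2CCC[C@:3]12c1ccco1`. The step drawn here, read from left to right, is a 1,3-dipolar cycloaddition of a nitrile sulfide to an alkene. In the nitrile sulfide, C9 carries a methyl ester group and is triply bonded to N1. N1 bears a formal positive charge, and S6, bound to N1, bears a formal negative charge. In the cyclopentene, a double bond joins C3 and C8. C3 carries a furan ring, attached through the ring carbon next to the furan oxygen, and C8 carries one hydrogen. The other three carbons of the cyclopentene ring are methylene groups.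

Two bonds form. C9-C3 joins the carbon bearing the ester group to the carbon bearing the furan ring, and S6-C8 joins the sulfur to the carbon bearing the hydrogen. C3-C8 drops to a single bond, and C9-N1 goes from triple as drawn to double. The product carries no formal charge on N1 or S6, and a single bond joins these two atoms. C9, N1, S6, C8 and C3 make up a new five-membered ring, fused to the carbocycle through C3-C8. In the product, C3 and C8 are stereocentres, and the drawing fixes the configuration at each.

Each barrier stands above the separated molecules; every barrier here is an electronic energy at B3LYP-D3(BJ)/def2-SVP; nothing was optimised in a solvent model: the gas-phase geometries are kept, and the energy in such a model is computed on them as they are. For this step the calculation gives a barrier of 2.6 kcal/mol in the gas phase and of 4.1 kcal/mol in a conductor-like polarizable continuum model of acetonitrile, and the shift is +1.5 kcal/mol. Taking the 570 counted steps of the class together, the median shift of the barrier is +2.6 kcal/mol; eight of ten lie between +1.7 kcal/mol and +4.4 kcal/mol; this step belongs to those counted and lies below that span. If a further step of this class is in question, the barrier in the conductor-like model of acetonitrile is estimated as the one in the gas phase plus 2.6 kcal/mol; the margin on that is 1.8 kcal/mol, the span's greatest distance from the median; the margin speaks of the shift alone and leaves open whether the continuum model is right; more than half of the median shift is margin here (1.8 kcal/mol of 2.6 kcal/mol): the direction carries to a further step, the size much less so. Taking this step as the case, 2.6 kcal/mol plus 2.6 kcal/mol is 5.2 kcal/mol, while the conductor-like model of acetonitrile gives 4.1 kcal/mol, and that leaves 1.1 kcal/mol, inside the margin; had nothing been added, 1.5 kcal/mol would lie between the two; the margin goes by the span's longer side, so a step past the end that lies nearer the median may still be inside it.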